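The forecaster could see the structures, the bonds that change, the level and the medium, and it could see no number of the calculation. The reaction as drawn is `COC[C:5]1=[CH:7][C@:8](C)([C:1](=O)OC)[CH:2]=[CH:6]1>>COC[C:5]1=[CH:6][CH:2]=[C:8](C)[C@H:7]1[C:1](=O)OC`. The step drawn here, read from left to right, is a [1,5]-sigmatropic shift of an acyl group around a cyclopentadiene ring. In the reactant the five-membered ring holds one saturated carbon, C8, which carries a methyl group and the ester carbon C1. The methoxymethyl group sits on C5, and C7-C5 and C6-C2 are the two ring double bonds. C1-C7 forms and C1-C8 breaks. C8-C2 and C5-C6 rise to double bonds, while C7-C5 and C6-C2 drop to single bonds. In the product C7 is the saturated ring carbon, bearing a hydrogen and the ester carbon C1, and the methyl group on C8 now stands on a double bond.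

The forecaster reasoned that an ester carbon is a good migrating group. Its carbonyl pi system should accept electron density from the diene while the old sigma bond loosens. That would stabilise the transition state relative to an alkyl migration, and a methyl walk should therefore need a higher barrier. The forecaster argued that a sigma bond to a quaternary carbon must be largely broken before the new bond forms, and that this would add to the barrier. The forecaster concluded with a single value for the free energy of activation. The forecaster reasoned that methyl and methoxymethyl groups on doubly bonded ring carbons would stabilise the product diene slightly. The forecaster concluded that a step running modestly downhill should have a central transition state. The forecaster pictured the breaking bond C1-C8 as a little shorter than the forming bond C1-C7, and it guessed one length for each.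

Energies are given in free energy (low modes after Grimme, 1 M) at ωB97M-V/def2-TZVP//B3LYP-D3(BJ)/def2-SVP in the gas phase, unless something else is named, and a barrier is counted from the minimum at the reactant end of the path. What does a change of medium do to the climb? Going from the gas phase to the SMD (solvation model based on density) continuum model of acetonitrile at B3LYP-D3(BJ)/def2-SVP, in electronic energy, moves the barrier, counted from the reactant at its lowest located minimum, by 0.0 kcal/mol, which counts as about the same. Going from the gas phase to the SMD (solvation model based on density) continuum model of toluene at B3LYP-D3(BJ)/def2-SVP, in electronic energy, moves the barrier, counted from the reactant at its lowest located minimum, by 0.1 kcal/mol, which counts as about the same. And how high is the climb across the levels of theory? Keeping the structures of the saddle point and of the minima on both sides as B3LYP-D3(BJ)/def2-SVP gave them, the barrier in free energy (low modes after Grimme, 1 M) above the minimum at the reactant end of the path in the gas phase is 26.5 kcal/mol at B3LYP-D3(BJ)/def2-SVP, 26.2 kcal/mol at B3LYP/6-31G(d), 24.2 kcal/mol at PBE0-D3(BJ)/def2-SVP, 27.4 kcal/mol at ωB97X-D/def2-SVP and 29.1 kcal/mol at ωB97M-V/def2-TZVP. The blind forecast of 26.0 kcal/mol for the barrier in free energy (low modes after Grimme, 1 M) above the minimum at the reactant end of the path at ωB97M-V/def2-TZVP//B3LYP-D3(BJ)/def2-SVP in the gas phase lies 3.1 kcal/mol under the calculated value.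

How long are the two partial bonds at the saddle point? The minimum on the reactant side has C1-C8 measuring 1.54 Å at the reactant end of the path. The optimised saddle point has C1-C8 measuring 1.83 Å at the transition state. The forecast of 2.14 Å for C1-C8 is 0.31 Å longer than the calculated value. The minimum on the product side has C1-C7 measuring 1.52 Å at the product end of the path. The saddle point carries C1-C7 measuring 1.84 Å at the transition state. The forecast of 2.22 Å for C1-C7 is 0.38 Å longer than the calculated value. C1-C7 at the transition state, 1.84 Å, and C1-C8, 1.83 Å, are about the same.

How far have the bonds come at the saddle point? By bond order is meant the Wiberg bond order in the IAO basis, by charge the IAO charge, at B3LYP-D3(BJ)/def2-SVP. The transition state has C1-C7 with a bond order of 0.46 at the transition state and C1-C8 with a bond order of 0.48. C1-C8 and C1-C7 are about equally far along at the transition state, and along the path C1-C8 and C1-C7 change together. The forecaster's guess that C1-C8 must be largely broken before C1-C7 forms was therefore wrong. Along the path the bonds change in one stage. Of the ring bonds drawn single in the reactant, the transition state has C8-C2 with a bond order of 1.29 at the transition state and C5-C6 with a bond order of 1.39. Of those drawn double there, it has C7-C5 with a bond order of 1.32 and C6-C2 with a bond order of 1.47. The two forming and breaking bonds have made 48% of their change in bond order on average. The blind forecast that the transition state would be central holds: this is a central transition state.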